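We start with the substituents on the reacting atoms, as drawn in `C/[C:6]([CH3:1])=[C:10](\C)[N-:4][N+:3]#[C:7]c1ccc(F)cc1>>C[C:6](=[CH2:1])/[C:10](C)=[N:4]\[N:3]=[CH:7]\c1ccc(F)cc1`. On the left, C6 carries two methyl groups, one of which is C1, and C6 is double-bonded to C10. C10 carries a third methyl group and N4. From N4 the chain runs to N3 and on to C7, and C7 bears a phenyl ring with fluorine para to C7. N4 has a formal negative charge, N3 a formal positive charge, and C7 has no hydrogen on it.

As drawn, from left to right, this step is a [1,6] shift of hydrogen from a methyl group, cis to the dipole on the far carbon of the vinyl group, to the nitrile carbon of an N-vinyl nitrile imine, giving an azine. This shift is one of two rival steps of this nitrile imine, and this calculation does not show it to beat the other, ring closure to a 4H-pyrazole.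

Now we go through what the drawing demands. H1 sits on C1 on the left and on C7 on the right: H1-C1 breaks and H1-C7 forms. That is one bond broken and one bond made. The rest of the chain gets redrawn in the same step. C1-C6 rises to a double bond, C6-C10 drops to a single bond, and C10-N4 rises to a double bond. N3-C7 is drawn triple on the left and double on the right. The formal charges on N4 and N3 are gone on the right.

That leaves us with open questions. Where does H1 stand at the saddle point? How far has each of its two bonds come? What has happened along the chain? What charge does H1 carry on its way across?

We begin with distances. H1 sets out with an H1-C1 distance of 1.11 Å at the reactant end of the path and ends with an H1-C7 distance of 1.10 Å at the product end of the path. Between these two ends, the optimised saddle point has 1.40 Å for H1-C7 and 1.32 Å for H1-C1 at the transition state.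

Distances between different partners need a second measure beside them. Charges are IAO charges and bond orders are Wiberg bond orders in the IAO basis, at B3LYP-D3(BJ)/def2-SVP. The two bonds to H1 show a bond order of 0.41 for H1-C7 at the transition state and a bond order of 0.52 for H1-C1. H1-C7 has made 44% of its change in bond order, and H1-C1 has made 45% of its change in bond order. Putting the two side by side, at the transition state, H1-C1 and H1-C7 are about equally far along. As for its place between the two ends, this is a central transition state, and the path has a single stage.

Along the chain, the saddle point has a bond order of 1.27 for C1-C6 at the transition state and a bond order of 1.29 for C10-N4. The other three chain bonds stand at a bond order of 1.46 for C6-C10, a bond order of 1.90 for N3-C7 and a bond order of 1.39 for N4-N3.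

And the hydrogen itself? H1 shows a charge of 0.13 e on H1 at the reactant end of the path, then a charge of 0.12 e on H1 at the transition state.

Two questions remain: how high is the climb to this saddle point, and where does the step end? Unless the sentence names something else, read every energy as electronic energy at B3LYP-D3(BJ)/def2-TZVP on geometries from B3LYP-D3(BJ)/def2-SVP in the gas phase and every barrier as measured from the minimum at the reactant end of the path. For the climb, the calculation gives a barrier that comes to 19.8 kcal/mol above the minimum at the reactant end of the path, in electronic energy at B3LYP-D3(BJ)/def2-TZVP//B3LYP-D3(BJ)/def2-SVP in the gas phase. The step ends at a reaction energy of -26.3 kcal/mol between the minima at the two ends of the path, in electronic energy at B3LYP-D3(BJ)/def2-TZVP//B3LYP-D3(BJ)/def2-SVP in the gas phase.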